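Both members are cyclopropanes that carry an oxygen substituent on one ring carbon: `O=C[O:8][CH:1]1C[CH2:9]1` and `C[O:8][CH:1]1C[CH2:9]1`. The reacting atoms are C1, its hydrogen H1, the neighbouring ring methylene C9, and the oxygen O8 attached to C1. In the step as drawn, `O=C[O:8][CH:1]1C[CH2:9]1>>O=C[O+:8]=[C-:1]C[CH3:9]` for the formyl member, C1-C9 breaks and the ring opens, C1-H1 breaks, and C9-H1 forms, which turns C9 into a methyl end. C1 is left with two neighbours, the remaining ring carbon and O8. The one change between the members is the group on O8: a formyl group in one, a methyl group in the other. That group is attached to an atom directly next to C1, the carbon that gives up two bonds, and O8 itself neither gains nor gives up a neighbour.

The forecaster reasoned that C1 would depend on electron donation from O8 as the ring opens. An ether oxygen should have its lone pair free for this, whereas the lone pair of an ester oxygen was thought to be already engaged with the adjacent carbonyl group. The forecaster assumed that the two intact cyclopropanes would differ little, and it reasoned that the difference would appear at the transition state. The methyl member was therefore expected to have the lower barrier, and the forecaster judged that the gap would be moderate. For the energies, what follows is electronic energy at ωB97M-V/def2-TZVP on geometries from B3LYP-D3(BJ)/def2-SVP in the gas phase wherever nothing else is named, with each barrier counted from the minimum at the reactant end of the path. On the order of the two barriers, the blind forecast that the methyl member would have the lower barrier holds: the barrier in electronic energy above the minimum at the reactant end of the path at ωB97M-V/def2-TZVP//B3LYP-D3(BJ)/def2-SVP in the gas phase for the methyl member, 58.4 kcal/mol, is lower than that for the formyl member, 62.7 kcal/mol. Set against each other directly, the barrier in electronic energy above the minimum at the reactant end of the path at ωB97M-V/def2-TZVP//B3LYP-D3(BJ)/def2-SVP in the gas phase of the formyl member lies 4.3 kcal/mol above that of the methyl member. As to the size of that gap, the blind forecast of 4.0 kcal/mol for the gap by which the methyl member would lie below the other, both barriers taken in electronic energy above the minimum at the reactant end of the path at ωB97M-V/def2-TZVP//B3LYP-D3(BJ)/def2-SVP in the gas phase, came out 0.3 kcal/mol too small, which counts as a hit.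

The next question is where each step ends: the reaction energy in electronic energy between the minima at the two ends of the path at ωB97M-V/def2-TZVP//B3LYP-D3(BJ)/def2-SVP in the gas phase for the formyl member, 45.9 kcal/mol, is higher than that for the methyl member, 30.1 kcal/mol. For the transition states themselves a convention is needed: by bond order is meant the Wiberg bond order in the IAO basis, by charge the IAO charge, at B3LYP-D3(BJ)/def2-SVP. According to the calculation, the transition state is central in both members. The three bonds C1-C9, C1-H1 and C9-H1 can be taken as a group, and the mean share of their change in bond order that the three forming and breaking bonds have made at the transition state of the methyl member, 42%, is smaller than that at the transition state of the formyl member, 51%. Among the remaining descriptors of the saddle points, the two members are about the same in the charge on C1, the charge on C9 and the synchronicity, all at the transition state. The migrating hydrogen H1 is the reacting atom still to be examined, and the computed structures show that the charge on H1 at the transition state of the methyl member, 0.16 e, is more negative than that at the transition state of the formyl member, 0.21 e. Which charge on H1 goes with which barrier in this pair? In this pair the lower barrier in electronic energy above the minimum at the reactant end of the path at ωB97M-V/def2-TZVP//B3LYP-D3(BJ)/def2-SVP in the gas phase goes with the less positive charge on H1 at the transition state.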